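Start with what our forecaster could see, and what it could not. It had the drawn structures and the bonds that change, and it had no energy, no length and no bond order from the calculation. You get the same drawing now: `C[C:6](=[O:8])[O:7][C@H:9](c1ccco1)[CH2:2]C=O>>C[C:6]([OH:8])=[O:7].O=C/[CH:2]=[CH:9]/c1ccco1`.

The step drawn here, read from left to right, is an ester pyrolysis (syn elimination of an acid from a carboxylic or carbonic ester).

What can you read off that drawing? C9 carries the ester oxygen O7 and a furan ring. Its neighbour C2 carries H2 and a formyl group. O8 is the carbonyl oxygen of the acetate group, joined to C6. Which bonds must change? H2-O8 forms, while H2-C2 and C9-O7 break. C2-C9 rises to a double bond. In the acetate group, C6-O8 drops to a single bond and O7-C6 rises to a double bond. The products are acetic acid, `C[C:6](=[O:7])[OH:8]`, and the furyl-substituted aldehyde `O=C/[CH:2]=[CH:9]/c1ccco1`. At the transition state the reacting atoms H2, C2, C9, O7, C6 and O8 form a ring of six atoms.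

How hard should this be? The forecaster reasoned that the furyl ring on C9 would stabilise a partial positive charge on that carbon during cleavage of C9-O7. It reasoned that the formyl group on C2 would make H2 acidic and would stabilise a partial negative charge on C2. The forecaster concluded that these two groups should lower the barrier against that of a simple acetate. And where should H2 sit? The forecaster pictured it between C2 and O8 and somewhat closer to the oxygen. It guessed a length for each of the two bonds to H2. It judged that the transition state would be central once both bond changes were weighed.

Now open the calculation, where the transition state has a single imaginary frequency of 1274i cm-1. One convention comes in here: unless the sentence names something else, read every energy as free energy (low modes after Grimme, 1 atm) at ωB97M-V/def2-TZVP on geometries from B3LYP-D3(BJ)/def2-SVP in the gas phase and every barrier as measured from the reactant at its lowest located minimum. What does the climb cost? The calculation arrives at a barrier of 35.1 kcal/mol at ωB97M-V/def2-TZVP//B3LYP-D3(BJ)/def2-SVP in the gas phase, in free energy (low modes after Grimme, 1 atm), above the reactant at its lowest located minimum.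

The blind forecast of 35.0 kcal/mol for the barrier in free energy (low modes after Grimme, 1 atm) above the reactant at its lowest located minimum at ωB97M-V/def2-TZVP//B3LYP-D3(BJ)/def2-SVP in the gas phase lies 0.1 kcal/mol under the calculated value and counts as a hit.

Between the two sides of the drawing stands a -5.1 kcal/mol reaction energy at ωB97M-V/def2-TZVP//B3LYP-D3(BJ)/def2-SVP in the gas phase, in free energy (low modes after Grimme, 1 atm), between the separate, relaxed molecules of the two sides.

Turn to the geometry, and take the carbon side of H2. The path opens with H2-C2 at 1.10 Å at the reactant end of the path, and next comes H2-C2 at 1.33 Å at the transition state.

The forecast of 1.40 Å for H2-C2 is 0.07 Å longer than the calculated value and counts as a hit.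

What about the oxygen side? The path closes with H2-O8 at 0.99 Å at the product end of the path, and the optimised saddle point has H2-O8 at 1.29 Å at the transition state.

The forecast of 1.20 Å for H2-O8 is 0.09 Å shorter than the calculated value and counts as a hit.

The carbon-oxygen bond that breaks runs from C9-O7 at 1.45 Å at the reactant end of the path to C9-O7 at 1.95 Å at the transition state. The ring also holds an angle H2-C2-C9-O7 of 10° at the transition state.

What moves in the imaginary mode? Of the stretching of the three forming and breaking bonds in the imaginary mode, H2-O8 makes up 51%. For the bond on the carbon side of the hydrogen, of the stretching of the three forming and breaking bonds in the imaginary mode, H2-C2 makes up 48%. For the bond to the ester oxygen, of the stretching of the three forming and breaking bonds in the imaginary mode, C9-O7 makes up 1%. As for the course of the reaction, along the path the bonds change in one stage.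

Now for the electronic side of the saddle point. By bond order is meant the Wiberg bond order in the IAO basis, by charge the IAO charge, at B3LYP-D3(BJ)/def2-SVP. The two bonds to the moving hydrogen show an H2-O8 bond order of 0.37 at the transition state and an H2-C2 bond order of 0.45. The bond to the ester oxygen shows a C9-O7 bond order of 0.40. Around the rest of the ring you find a C2-C9 bond order of 1.18, an O7-C6 bond order of 1.44 and a C6-O8 bond order of 1.43.

And the oxygens of the acetate group? The path opens with O7 with a charge of -0.35 e at the reactant end of the path and reaches O7 with a charge of -0.45 e at the transition state. Its partner goes from O8 with a charge of -0.45 e at the reactant end of the path to O8 with a charge of -0.47 e at the transition state.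

How far has each bond come? H2-O8 stands at 51% of its change in bond order, and H2-C2 stands at 51% of its change in bond order. H2-O8 and H2-C2 are about equally far along at the transition state. For the third bond, C9-O7 stands at 57% of its change in bond order at the transition state. The three forming and breaking bonds have made 53% of their change in bond order on average.

Turning to the shape of the saddle point as a whole, the blind forecast that the transition state would be central holds: this is a central transition state.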